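The bonds to make and break in `CC(C)[C@@H]1[C@@H]([N+](=O)[O-])[C@H:6]2[N:5]=[N:8][C@:9]1(C)[N:3]=[N:1]2>>CC(C)[C@@H]1[C@@H]([N+](=O)[O-])[CH:6]=[N:5][N:8]=[C:9]1C.[N:1]#[N:3]` come to this: nothing new has to be joined, and C9-N3 and N1-C6 have to break, which sets N1 and N3 free as a molecule of dinitrogen with a triple bond between them. In the reactant, C6 and C9 are tied to each other along three separate paths of two atoms each: N5 and N8, joined by a double bond; N1 and N3, joined by a double bond; and a pair of saturated carbons. C9 carries a methyl group and C6 carries a hydrogen. On the all-carbon path, the carbon next to C6 carries a nitro group and the carbon next to C9 carries an isopropyl group, and each of the two also bears one hydrogen. All four of these carbons are drawn with a defined configuration. The nitro group, drawn with a positive nitrogen and a negative oxygen, is the one charged part of the molecule, and the net charge is zero. In the same step, C9-N8 rises to a double bond at the carbon with the methyl group, C6-N5 rises to a double bond at the carbon with the hydrogen, and N5-N8 drops to a single bond. What remains beside the dinitrogen is a single ring of six atoms, four carbons and two neighbouring nitrogens.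

For this reaction's class there is a card (the numbers of one class's reactions, counted together), made from 30 reactions that we computed ourselves; as drawn, each is a retro-Diels-Alder loss of dinitrogen from the bridged adduct of an azine and an alkene or allene; they all start from the adduct of 3-methyl-1,2,4,5-tetrazine and an (E)-1,2-disubstituted alkene. A barrier counts from the minimum at the reactant end of the path; all energies are electronic, at ωB97M-V/def2-TZVP//B3LYP-D3(BJ)/def2-SVP in the gas phase. The card's barriers: median 12.0 kcal/mol; eight in ten from 11.4 kcal/mol to 13.0 kcal/mol. For a member left out, the estimate by the others' median lies 0.6 kcal/mol from its calculated barrier on the mean; it comes within two kcal/mol for 100% of the members. The other members' median gives this reaction 12.0 kcal/mol. The calculation on this reaction itself puts the barrier at 12.6 kcal/mol. Of the card's barriers eight in ten fill a range, and this one lies inside it. By 0.6 kcal/mol the estimate is too low: a miss about as large as the card's mean error, 0.6 kcal/mol. The two breaking bonds go by length on the card: the shorter of each reaction with the shorter ones, the longer with the longer; at the saddle point, in eight of ten of the card's reactions the shorter breaking bond (N1-C6 here) measures between 1.77 Å and 1.81 Å; the card's estimate is 1.79 Å, the calculated length 1.81 Å; in eight of ten of the card's reactions the longer breaking bond (C9-N3 here) measures between 1.81 Å and 1.85 Å; the card's estimate is 1.83 Å, the calculated length 1.82 Å.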